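`c1ccc(/[C:7](=[CH:4]/[CH:2]=[CH2:1])[CH:3]=[CH2:8])cc1`

The bond to be made, C1-C8, and the double bonds that have to move stand in the labelled reaction `c1ccc(/[C:7](=[CH:4]/[CH:2]=[CH2:1])[CH:3]=[CH2:8])cc1>>c1ccc([C:7]2=[CH:3][CH2:8][CH2:1][CH:2]=[CH:4]2)cc1`. The step drawn here, read from left to right, is a 6 pi electrocyclic ring closure.

The reactant is an open chain of six carbons, which run in the order C1, C2, C4, C7, C3, C8. Three double bonds lie along it: C1-C2, C4-C7 and C3-C8. Between them stand two single bonds, C2-C4 and C7-C3. The two ends of the chain, C1 and C8, are methylene ends, each with two hydrogens. C2, C4 and C3 carry one hydrogen each. C7 carries no hydrogen; it bears a phenyl ring, the only substituent on the chain. None of the atoms of that phenyl ring is labelled, so it stays as drawn on both sides of the arrow. In the drawing, C2 and C3 stand on the same side of the C4-C7 double bond, with the phenyl ring opposite C2.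

One new bond has to form: C1-C8 closes between the two methylene ends. No bond breaks outright. C1-C2 drops to a single bond, C4-C7 drops to a single bond, and C3-C8 drops to a single bond. C2-C4 rises to a double bond, and C7-C3 rises to a double bond.

The product is a six-membered carbon ring with two double bonds, joined by the single bond C4-C7. C1 and C8 are now ring methylene groups bonded to each other, and the phenyl ring stands on C7, a doubly bonded ring carbon.

Electronic energies in the gas phase, barriers from the reactant at its lowest located minimum; both levels on geometries from B3LYP-D3(BJ)/def2-SVP. Between B3LYP/def2-SVP and B3LYP-D3(BJ)/def2-SVP this step's barrier moves by -1.2 kcal/mol: from 28.0 kcal/mol to 26.8 kcal/mol. Over 171 steps of the class, computed alike, that change has a median of -1.5 kcal/mol; its middle eight tenths run from -3.3 kcal/mol to -1.0 kcal/mol: this step lies inside that span. The barrier at B3LYP/def2-SVP with the class's median added came within 1.8 kcal/mol of the barrier at B3LYP-D3(BJ)/def2-SVP in eight of ten or more of these steps: allow for as much on a next step of the class. Tried on this step: 26.5 kcal/mol expected, 26.8 kcal/mol found at B3LYP-D3(BJ)/def2-SVP: off by 0.3 kcal/mol, inside the allowance.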